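`C[C:6](C)([N:5]=O)[CH2:8][OH:4]`

Four atoms make up the ring in which everything changes at the saddle point: O4, N5, C6 and C8. The starting material is `CC(C)(CO)N=O`, drawn with labels as `C[C:6](C)([N:5]=O)[CH2:8][OH:4]`. C6 is the carbon that bears two methyl groups, the nitroso nitrogen N5 and the methylene carbon C8. C8 in turn holds the hydroxyl oxygen O4. So O4 and N5 sit on neighbouring carbons, and the whole step reads `C[C:6](C)([N:5]=O)[CH2:8][OH:4]>>C[C:6](C)=[CH2:8].O=[N:5][OH:4]`.

Reading the drawn structures forward, the bookkeeping is simple. O4-N5 forms, which hands the hydroxyl group over to nitrogen. C6-N5 breaks, and C8-O4 breaks, so both heteroatoms leave the carbon skeleton in the same step. C6-C8 rises to a double bond. What remains of the carbon part is the alkene `C=C(C)C`, and the hydroxyl and nitroso groups leave joined as `O=NO`. One new bond is bought with two old ones, inside a ring of four reacting atoms at the transition state.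

For somebody who wants to use such a number, the questions are practical ones. How high is the barrier for this exchange? And how does the answer depend on which level of theory is asked, when the structures are kept as they were found? The saddle point and the minima on both sides of it were optimised at B3LYP-D3(BJ)/def2-SVP, and every other level is an energy evaluation on those structures.

A word on conventions comes before any energy: barriers are counted from the minimum at the reactant end of the path; unless something else is named they are given in electronic energy, in the gas phase, at B3LYP-D3(BJ)/def2-SVP.

At the geometry's own level the calculation finds a barrier of 57.4 kcal/mol in electronic energy above the minimum at the reactant end of the path at B3LYP-D3(BJ)/def2-SVP in the gas phase. Leaving out the dispersion term gives a barrier of 57.9 kcal/mol in electronic energy above the minimum at the reactant end of the path at B3LYP/def2-SVP//B3LYP-D3(BJ)/def2-SVP in the gas phase. Next in line stands a barrier of 73.2 kcal/mol in electronic energy above the minimum at the reactant end of the path at M06-2X/def2-TZVP//B3LYP-D3(BJ)/def2-SVP in the gas phase. The fourth level returns a barrier of 68.6 kcal/mol in electronic energy above the minimum at the reactant end of the path at ωB97M-V/def2-TZVP//B3LYP-D3(BJ)/def2-SVP in the gas phase.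

What does the step cost or pay back from end to end? The geometry's own level has a 12.4 kcal/mol reaction energy in electronic energy between the minima at the two ends of the path at B3LYP-D3(BJ)/def2-SVP in the gas phase. The same question put to the dispersion-free level yields an 11.0 kcal/mol reaction energy in electronic energy between the minima at the two ends of the path at B3LYP/def2-SVP//B3LYP-D3(BJ)/def2-SVP in the gas phase. Then come a 17.7 kcal/mol reaction energy in electronic energy between the minima at the two ends of the path at M06-2X/def2-TZVP//B3LYP-D3(BJ)/def2-SVP in the gas phase and a 15.1 kcal/mol reaction energy in electronic energy between the minima at the two ends of the path at ωB97M-V/def2-TZVP//B3LYP-D3(BJ)/def2-SVP in the gas phase.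

Now the shifts of the barrier against the geometry's own level, in the same order. As for the dispersion term, at B3LYP-D3(BJ)/def2-SVP, in electronic energy, the D3(BJ) dispersion term moves the barrier, counted from the minimum at the reactant end of the path, by 0.5 kcal/mol, which counts as about the same. Set against B3LYP-D3(BJ)/def2-SVP, M06-2X/def2-TZVP//B3LYP-D3(BJ)/def2-SVP raises the barrier, counted from the minimum at the reactant end of the path, by 15.8 kcal/mol, both in electronic energy in the gas phase. Set against B3LYP-D3(BJ)/def2-SVP, ωB97M-V/def2-TZVP//B3LYP-D3(BJ)/def2-SVP raises the barrier, counted from the minimum at the reactant end of the path, by 11.2 kcal/mol, both in electronic energy in the gas phase.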